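In `[H]/N=[CH:2]/[C:5](=[CH:8]\C(=C)C)[NH2:3]>>[H]/N=[CH:2]/[CH:8](C(=C)C)[C-:5]=[NH2+:3]` the bond to be made is C8-C2 and the bond to be broken is C5-C2. In this step, as in every member of its class, a carbon-carbon bond forms, a carbon-carbon bond breaks, a carbon-nitrogen single bond becomes a double bond and a carbon-carbon double bond becomes a single bond; the members are steps that start from one molecule, all from a public data set and recomputed here. Of a structure only the changing bonds, and which of them have an atom in common, decide on membership; 10 non-hydrogen atoms is the largest member's size. The reactant is an open-chain molecule built on the double bond between C5 and C8. C5 carries an amino group, whose nitrogen is N3, and is also bonded to C2. C2 is the carbon of an imine: it bears one hydrogen and a double bond to a nitrogen that has one hydrogen of its own. C8, the other end of the double bond, bears one hydrogen and an isopropenyl group. The imine carbon C2 changes its partner between two neighbouring atoms, from C5 to C8, while C5-N3 rises to a double bond and C5-C8 drops to a single bond. At the saddle point C2, C5 and C8 form a three-membered ring, and N3 lies outside it. In the product C8 is a saturated carbon bearing the new bond to C2. C5 has no hydrogen, is bonded to C8 and N3 alone, and carries a formal negative charge. N3, with its two hydrogens, carries a formal positive charge. B3LYP-D3(BJ)/def2-SVP, gas phase, for energies, geometries and harmonic frequencies alike; in this class one molecule passes through the saddle point, and both barriers count from the minimum at the reactant end of the path. A barrier with zero-point energy is the electronic barrier plus the change in the energy that vibrations retain at absolute zero. This step's barrier goes from 61.5 kcal/mol in electronic energy to 59.8 kcal/mol with zero-point energy: by -1.7 kcal/mol. Counted over 110 of the class's steps, the correction has a median of -2.0 kcal/mol; the middle four fifths reach from -2.6 kcal/mol to -1.6 kcal/mol; the step told here lies inside that range. To estimate a further step of this class, take 2.0 kcal/mol off its electronic barrier and expect to be within 0.6 kcal/mol, as for at least four in five counted steps. The rule's answer for this step is 59.5 kcal/mol, the calculated barrier 59.8 kcal/mol; they part by 0.3 kcal/mol: inside the margin.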